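`COC[N+:1]([BH-:3](C)C)=[C:8](C)C`

In the reactant, N1 carries a methoxymethyl group, is bonded to B3 and stands in a double bond to C8. C8 bears two methyl groups and carries no hydrogen, while B3 bears two methyl groups and the hydrogen H3. As drawn, N1 has a formal positive charge and B3 a formal negative charge. The reaction as drawn is `COC[N+:1]([BH-:3](C)C)=[C:8](C)C>>COC[N:1]([B:3](C)C)[CH:8](C)C`. The step drawn here, read from left to right, is a hydride shift from boron to carbon in the Lewis adduct of a borane and an imine. The step starts from the Lewis adduct of the borane and the imine, and the B-N bond stays; the saddle point and the path are computed here for that adduct alone, in the gas phase. H3 is attached to B3 on the left of the arrow and to C8 on the right, and B3 and C8 are both neighbours of N1. The B3-H3 bond breaks, the H3-C8 bond forms, and C8-N1 drops to a single bond. In the product, C8 bears the former H3 beside its two methyl groups, which makes it the central carbon of an isopropyl group on N1. B3 is three-coordinate, and the formal charges on N1 and B3 are gone. Counted from the reactant at its lowest located minimum: electronic energies, gas phase, geometries from B3LYP-D3(BJ)/def2-SVP throughout. This step's barrier reads 23.8 kcal/mol at B3LYP/def2-SVP and 23.9 kcal/mol at B3LYP-D3(BJ)/def2-SVP, a move by +0.1 kcal/mol. In its class the 108 steps computed alike have a median move of 0.0 kcal/mol; the middle eight tenths reach from -0.5 kcal/mol to +0.6 kcal/mol: this step lies inside that span. Between B3LYP/def2-SVP and B3LYP-D3(BJ)/def2-SVP the class's median move is small, 0.0 kcal/mol: on a next step of this class computed alike it is the allowance that counts: 0.6 kcal/mol around the barrier at B3LYP/def2-SVP with the median added, as in eight of ten or more of these steps. The bare distance between this step's two barriers is 0.1 kcal/mol; the sum comes to 23.8 kcal/mol with the median, 0.1 kcal/mol away: within the allowance. This step is one of the 108 steps counted.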